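Nothing is taken on trust here; the drawings go down before any claim is made about them. `C[n:4]1[nH][c:7](O)[c:13](N)[c:11]1=[O:5]>>C[N:4]1N[C@:7]1(O)[C:13](N)=[C:11]=[O:5]` is the first reaction; `C[C@H]1C[C@@H:1](C)[CH2:6][O:9]1>>C[C@@H](C[CH2:1]C)[O+:9]=[CH-:6]` is the second reaction.

Begin with what goes into the first reaction, `C[n:4]1[nH][c:7](O)[c:13](N)[c:11]1=[O:5]`. It is one molecule, a ring of five atoms: two neighbouring nitrogens and three carbons. N4 bears a methyl group, and its neighbour in the ring is a nitrogen with one hydrogen. Then comes C7 with a hydroxyl group, then C13 with an amino group, then C11, which is doubly bonded to O5 and joins back to N4. The hydrogens are counted, group by group: three on the methyl group, one on the ring nitrogen, one on the hydroxyl oxygen, two on the amino nitrogen. That makes seven bonds to hydrogen.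

Which bonds change? One breaks and one forms. N4-C11 breaks, which opens the ring. N4-C7 forms, and N4, its nitrogen neighbour and C7 close on each other. The product is `C[N:4]1N[C@:7]1(O)[C:13](N)=[C:11]=[O:5]`. Its ring has three atoms, two nitrogens and one carbon, and the whole event is a ring contraction. C7 keeps its hydroxyl group and is drawn as a stereocentre. Outside the new ring hangs what was absent at the start: C13, still with its amino group, is doubly bonded to C11, and C11 is doubly bonded to O5, a ketene group. A check of the hydrogens on the product side finds the methyl group, the ring nitrogen, the hydroxyl group and the amino group all as they were: the same seven bonds to hydrogen stand on both sides of the arrow. At the saddle point four of the five named atoms, N4, C7, C13 and C11, form a ring, and O5 stands outside it.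

Each barrier is counted from the minimum at the reactant end of the path; all stand at ωB97M-V/def2-TZVP on geometries from B3LYP-D3(BJ)/def2-SVP in the gas phase. Temperature 298.15 K; zero-point and thermal terms from a frequency calculation at B3LYP-D3(BJ)/def2-SVP. The first reaction's barrier in kcal/mol: electronic energy 83.4; with zero-point energy 80.6; enthalpy 80.6; free energy (harmonic, 1 atm) 80.5; free energy (low modes after Grimme, 1 M) 80.5.

Now the second reaction, which starts from `C[C@H]1C[C@@H:1](C)[CH2:6][O:9]1`. Again there is one molecule and again a ring of five atoms, here four carbons and one oxygen, with every bond drawn single. Going round from O9: C6, a methylene carbon, one of whose hydrogens is H6; C1, with a methyl group and one hydrogen; an unlabelled methylene carbon; and a carbon with a methyl group and one hydrogen, which joins back to O9. The hydrogens are counted here too: six on the two methyl groups, four on the two methylene carbons, two on the two ring carbons that bear the methyl groups. That makes twelve bonds to hydrogen.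

Two bonds break and one forms. C1-C6 breaks, which opens the ring. C6-H6 breaks and C1-H6 forms: a hydrogen shift from one carbon to the carbon beside it. C6-O9 rises to a double bond. The product is `C[C@@H](C[CH2:1]C)[O+:9]=[CH-:6]`. It is an open chain in which O9 carries a positive formal charge and C6, left with one hydrogen and with O9 for partners, carries a negative one. C1 has become a methylene carbon in a straight chain of five carbons, held to O9 at the chain's second carbon. At the saddle point three of the four named atoms, C1, H6 and C6, form a ring, and O9 stands outside it.

From electronic energy to free energy, the second reaction's barrier in kcal/mol reads 84.5 (electronic energy), 80.1 (zero-point energy added), 80.2 (enthalpy), 80.3 (free energy, harmonic, 1 atm), 80.1 (free energy, low modes after Grimme, 1 M). From 1 atm to 1 M neither free-energy barrier moves: in each reaction one species becomes one saddle point. Apart from the standard state, the last step moves the first reaction's barrier by about 0.0 and the second's by about -0.1 kcal/mol: the low modes' treatment after Grimme.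

Put the drawings side by side. Alike: each reactant is a ring of five atoms, each opens by the breaking of one ring bond, and each product ends in a carbon doubly bonded to oxygen. Unlike: one ring holds two nitrogens and carries a carbonyl, a hydroxyl and an amino group, and its product keeps a ring and is drawn uncharged; the other ring holds one oxygen and saturated carbons, and its product is an open chain with two formal charges. Sorting the changing bonds by the atoms at their ends, one or more of the bonds that form or break in the second reaction end at a hydrogen atom, in the first reaction none does; both start from one molecule and end as one.

For the ring contraction beside the hydrogen shift, the calculation finds that adding zero-point energy moves the second reaction's barrier by -4.4 and the first reaction's by -2.8 kcal/mol: the second reaction's step is the lower by 1.6 kcal/mol. Counting bonds to hydrogen off the drawings gave seven and twelve, and above 2,500 cm-1 the first reaction has seven modes in the reactant and seven at the saddle point, the second twelve and eleven; in both the first count equals the number of bonds to hydrogen atoms. C6-H6 breaks in the second reaction, and of the two zero-point steps the modes above 2,500 cm-1 give -0.4 in the first reaction and -4.3 kcal/mol in the second, 3.9 kcal/mol apart, the lower in the second reaction; all other modes together give -2.4 in the first and -0.1 kcal/mol in the second. Held against other computed pairs, the zero-point step is the lower where a hydrogen is among the atoms whose bonds form or break, as in 79 of 100 pairs of this kind. The modes above 2,500 cm-1 are the stretches of the bonds to hydrogen; in the second reaction the hydrogen whose bond breaks has no such stretch at the saddle point, and that stretch's zero-point energy comes off the barrier. Next, the ring contraction among its own kind: -2.8 kcal/mol is the first reaction's zero-point step; the 2,894 reactions from one molecule with no hydrogen among the atoms whose bonds form or break, whose changing bonds close a ring of four, have a median of -1.9, with the first tenth at -3.3 and the last at -0.8 kcal/mol: it lies between the two tenths. For the hydrogen shift from carbon to carbon, -4.4 kcal/mol is the second reaction's zero-point step; the 830 reactions from one molecule, where a hydrogen goes from carbon to carbon, have a median of -3.7, with the first tenth at -5.2 and the last at -2.7 kcal/mol: it lies between the two tenths. Where does all of it leave the two ring openings? In electronic energy the second reaction's barrier is the higher by 1.1 kcal/mol; in free energy (low modes after Grimme, 1 M) the two lie within 1.0 kcal/mol of each other: the gap has closed to within that mark.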